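`c1ccc(-n2nncc2SC[C:5](c2ccco2)=[O:7])cc1.[MnH:8]<-1<-2(<-[C-]#[O+])(<-[NH:6](CC[P:4]1(C)C)CC[P:1]2(C)C)<-[C-]#[O+]`

Hydride H8 sits on Mn8, alongside the amine nitrogen N6, which carries H6, and the phosphorus atoms P1 and P4. Ethylene bridges tie N6 to P1 and to P4, closing chelate rings around Mn8. Beside this complex the drawing places a ketone, with C5 joined to O7. The step reads: `c1ccc(-n2nncc2SC[C:5](c2ccco2)=[O:7])cc1.[MnH:8]<-1<-2(<-[C-]#[O+])(<-[NH:6](CC[P:4]1(C)C)CC[P:1]2(C)C)<-[C-]#[O+]>>[Mn+:8]<-1<-2(<-[P:4](C)(CC[NH:6]1CC[P:1]2(C)C)C)(<-[C-]#[O+])<-[C-]#[O+].c1ccc(-n2nncc2SC[C@@H:5](c2ccco2)[O-:7])cc1`.

A neural network potential named OrbMol v2 yielded the coordinates and energies. The ligands of Mn8 at the start include two carbon monoxide ligands and an amine pincer with two dimethylphosphino arms. The ketone carbon C5 also bears a furan ring and a methylene group, whose sulfur atom leads to a phenyl triazole. The step is the shift of a hydride from a pincer complex of manganese to a carbonyl group, as far as the ion pair. In the drawing C5-H8 forms while Mn8-H8 breaks. In the end form, C5 is a stereocentre bearing the former H8, O7, the furan ring and the methylene group. O7 carries the negative charge, and Mn8 carries the positive charge, with N6, P1, P4 and the carbonyl ligands still in place.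

Some questions remain. Do the partners begin apart or together? The two molecules form one complex at the start. Which spin state applies? The complex was taken as a singlet at all three points. Does H8 part entirely from Mn8 by the end? It is not drawn, but at the end H8 is still held by Mn8 as well. What becomes of H6? H6 stays on N6, and at the end it holds O7 in an ion pair, and its own move was not followed.

The account of shape turns to the reactant form and the product form first. Bond lengths at the start and the end are left out, as too few were checked. Attention then moves to the saddle point, where the travelling hydrogen lies between C5 and Mn8: C5-H8 stands at 1.64 Å in the transition state, and Mn8-H8 is 1.71 Å in the transition state. On the pincer side, the second hydrogen enters the picture: At the transition state O7···H6 reads 1.79 Å, and N6-H6 is 1.03 Å at the saddle point. O7-C5 reads 1.25 Å at the saddle. The remaining contacts describe the pincer around the metal. Mn8-N6 is 2.14 Å in the transition state, and Mn8-P4 is 2.26 Å in the transition structure. Mn8-P1 is 2.25 Å in the transition structure.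

OrbMol v2 was fitted to ωB97M-V/def2-TZVPD, and a small network taught at that level on similar steps corrected its electronic energies. Zero-point energy is missing from the electronic energies, and a hydrogen moves in this step. The scale is gas-phase electronic energy, from the first minimum. The profile opens with a climb of 6.6 kcal/mol to the saddle point. A single conformer and arrangement of the partners was followed, and a lower one may exist. The step ends 2.0 kcal/mol above its start, and the ion pair faces an activation barrier of 4.6 kcal/mol for the way back.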